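Notes to self. The bonds to sort out in `c1c(Cl)cc(N2[C:8](=[CH2:9])c3c(NC2=O)cccc3)cc1.[C:6](C)(C)C>>Clc1cc(ccc1)N1[C:8](c2ccccc2NC1=O)[CH2:9][C:6](C)(C)C`: C9-C6 forms, C9-C8 drops to a single bond, and no bond breaks. In kind, the step is an addition of a carbon radical at the unsubstituted end of a vinyl arene.

Now the neighbours of the reacting atoms. C6 is the radical centre of the tert-butyl radical and carries three methyl groups. C9 is the methylene carbon of the substrate, with two hydrogens and C8 as its only carbon neighbour. C8 sits in the ring, joined to the fused benzene ring and to the nitrogen that bears the chlorophenyl group. The ring holding the carbonyl has six members, two of them nitrogens. In the drawn product, C9 carries the tert-butyl group and C8 is the radical centre.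

Questions to answer. How far apart are C6 and C9 at the saddle point? What does C9-C8 look like there, compared with the two drawn structures? What is the barrier, and where does the step finish?

Between the two carbons the computation yields a C9-C6 distance of 2.36 Å at the saddle, beside C9-C6 of length 1.55 Å at the product end. The neighbouring bond shows C9-C8 measuring 1.33 Å in the path's first minimum, a C9-C8 distance of 1.35 Å at the saddle point and a C9-C8 distance of 1.50 Å at the end of the path.

On to the energies: gas-phase electronic energy is meant, counted from the complex of both partners, unless noted. OrbMol v2 (a neural network potential) provided both energies and geometries. For this addition the calculation yields a barrier that comes to 5.2 kcal/mol. The step finishes with a -29.7 kcal/mol reaction energy between the two end minima. The barrier comes from one initial conformer. The potential approximates ωB97M-V in def2-TZVPD.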